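The drawing `C/[CH:1]=[CH:8]\[C:6](O)=[O:9]>>C[CH:1]1[O:9][C:6](O)=[CH:8]1` puts a methyl group on C1 and a hydroxyl group on C6. This step is classed by the bonds that change in it: a carbon-oxygen bond forms, a carbon-carbon single bond becomes a double bond, a carbon-carbon double bond becomes a single bond and a carbon-oxygen double bond becomes a single bond; the other members are steps that start from one molecule, taken from a public data set and computed anew, that share this pattern. Of a structure only the changing bonds, and which of them have an atom in common, decide on membership; 9 non-hydrogen atoms is the largest member's size.

What is the starting molecule? It is a carboxylic acid with a chain of four carbons, and its carbon-carbon double bond lies between C1 and C8. C1 bears the methyl group and one hydrogen. C8 bears one hydrogen and the acid carbon C6. C6 carries O9 as its carbonyl oxygen, beside the hydroxyl group. As drawn, the methyl group and C6 stand cis across the double bond. A single molecule enters the step, with no partner.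

Which bonds change, and between which atoms? The carbonyl oxygen O9 attaches to C1, and C1-O9 forms. C8-C1 drops to a single bond. C6-C8 rises to a double bond. C6-O9 drops to a single bond.

What is new in the product? It holds a four-membered ring with one oxygen in it. C1 is now a ring carbon with four single bonds, bearing O9. C6 is now a ring carbon bearing two oxygens, the hydroxyl group and O9.

Barriers from the minimum at the reactant end of the path, in electronic energy, in the gas phase, on geometries optimised at B3LYP-D3(BJ)/def2-SVP. 60.7 kcal/mol at M06-2X/def2-TZVP, 58.2 kcal/mol at ωB97M-V/def2-TZVP: this step's barrier moves by -2.5 kcal/mol between the two. Eight of ten of the 123 steps of its class computed alike show a move between -3.0 kcal/mol and -2.0 kcal/mol, with a median of -2.5 kcal/mol: this step lies inside that span. The barrier at ωB97M-V/def2-TZVP of a next step computed alike is estimated by its barrier at M06-2X/def2-TZVP with the class's median added, give or take 0.5 kcal/mol: the sum lay that near in eight of ten or more of the steps counted. For this step the sum of 60.7 kcal/mol and the median is 58.2 kcal/mol; the barrier at ωB97M-V/def2-TZVP is 58.2 kcal/mol, 0.0 kcal/mol away, within the allowance; without the median the distance is 2.5 kcal/mol. This step is one of the 123 steps counted.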